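If I ask how high the barrier of this step is, which number am I supposed to get?

Start with the drawing, before any number. The step as drawn is `CC[N+:6](=[CH2:2])[O-:5].C[C:8](C)=[CH:3]OC(F)(F)F>>CC[N:6]1[CH2:2][C@H:3](OC(F)(F)F)[C:8](C)(C)[O:5]1`

The step drawn here, read from left to right, is a 1,3-dipolar cycloaddition of a nitrone to an alkene.

In the first molecule on the left, C2 is a methylene end doubly bonded to N6. N6 carries an ethyl group and a formal positive charge, and its other neighbour, O5, carries a formal negative charge. In the second molecule, C3 and C8 share a double bond: C8 bears two methyl groups, while C3 bears one hydrogen and a trifluoromethoxy group. Two bonds form, C2-C3 and O5-C8, and they close a ring of five atoms: N6, C2, C3, C8 and O5. The double bonds C2-N6 and C3-C8 each drop to a single bond in the same step. The saddle point on this path is endo, with the trifluoromethoxy group as the reference group, and there the reacting atoms form a ring of five atoms.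

Three questions are open now. How high is that saddle point? From which starting point is it counted? And how does the number move when the same geometries meet another level?

Take the height first, and fix the convention. Unless something else is named, barriers are counted from the separated molecules and given in electronic energy, in the gas phase, at ωB97M-V/def2-TZVP//B3LYP-D3(BJ)/def2-SVP.

The calculation gives this step a barrier that comes to 13.0 kcal/mol in electronic energy above the separated molecules at ωB97M-V/def2-TZVP//B3LYP-D3(BJ)/def2-SVP in the gas phase.

Now the starting point. The two molecules also form a complex, a minimum of its own at the reactant end of the path. From that minimum the step has a barrier that comes to 19.7 kcal/mol in electronic energy above the complex of the two partners at ωB97M-V/def2-TZVP//B3LYP-D3(BJ)/def2-SVP in the gas phase.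

Both numbers belong to one saddle point. How far apart do the two zeros lie at the level of the geometries? Counted from the complex of the two partners the barrier in electronic energy at B3LYP-D3(BJ)/def2-SVP in the gas phase is 9.2 kcal/mol higher than counted from the separated molecules. One caution: in a basis of this size each partner borrows the other's basis functions once the two are close, which lowers the complex and the transition state by a few kcal/mol against the separated molecules (basis-set superposition).

Next, keep the structures exactly as they are and look at the level alone. What does each one make of the same saddle point? With the saddle point and the minima on both sides kept as optimised at B3LYP-D3(BJ)/def2-SVP, the barrier in electronic energy above the separated molecules in the gas phase comes to 7.9 kcal/mol at B3LYP-D3(BJ)/def2-SVP, 7.8 kcal/mol at B3LYP-D3(BJ)/6-31G(d), 14.3 kcal/mol at M06-2X/def2-TZVP, 10.1 kcal/mol at ωB97X-D/def2-SVP and 13.0 kcal/mol at ωB97M-V/def2-TZVP.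

Each of these can also be set against the level that produced the geometries. Begin with the pair that shares a functional. From B3LYP-D3(BJ)/def2-SVP to B3LYP-D3(BJ)/6-31G(d)//B3LYP-D3(BJ)/def2-SVP the barrier, counted from the separated molecules, moves by 0.1 kcal/mol: the two values count as about the same; both barriers are in electronic energy in the gas phase.

Then comes the pair that shares a basis set. From B3LYP-D3(BJ)/def2-SVP to ωB97X-D/def2-SVP//B3LYP-D3(BJ)/def2-SVP the barrier, counted from the separated molecules, rises by 2.2 kcal/mol; both barriers are in electronic energy in the gas phase.

The last comparison changes both functional and basis set. From B3LYP-D3(BJ)/def2-SVP to M06-2X/def2-TZVP//B3LYP-D3(BJ)/def2-SVP the barrier, counted from the separated molecules, rises by 6.4 kcal/mol; both barriers are in electronic energy in the gas phase.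

Where does the step lead? It ends in the ring `CCN1C[C@H](OC(F)(F)F)C(C)(C)O1`. The path has a -21.8 kcal/mol reaction energy in electronic energy between the minima at the two ends of the path at B3LYP-D3(BJ)/def2-SVP in the gas phase. It also has a -28.4 kcal/mol reaction energy in electronic energy between the minima at the two ends of the path at ωB97M-V/def2-TZVP//B3LYP-D3(BJ)/def2-SVP in the gas phase.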